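How much of the product is already built at the top of the climb in this step? Here is the drawing: `C[B:4](C)[O:1][CH:5]=[CH2:3].FC(F)(F)[CH:2]=[O:6]>>C[B:4](C)[O:6][C@@H:2](C(F)(F)F)[CH2:3][CH:5]=[O:1]`. The step drawn here, read from left to right, is an aldol addition of a boron enolate to an aldehyde over a ring of six in which boron passes from the enolate's oxygen to the aldehyde's. Partner A is `[CH2:3]=[CH:5][O:1][B:4](C)C`, which bears O1, C3, B4 and C5, and partner B is `[O:6]=[CH:2]C(F)(F)F`, which bears C2 and O6.

Reading the drawing at my desk, C3-C2 forms, B4-O6 forms and O1-B4 breaks. In the same step C3-C5 drops to a single bond, O6-C2 drops to a single bond and C5-O1 rises to a double bond, so an aldehyde group appears at C5. As for the neighbours, B4 carries two methyl groups, O1 stands between B4 and C5, and C3 is a methylene end. C2 is the aldehyde carbon of partner B and carries the trifluoromethyl group.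

Three questions come out of that drawing. Which partner feeds the other? How long are the three bonds at the saddle point? How far has each of them come there?

Start with the orbitals. The gap from the HOMO of partner A to the LUMO of partner B at B3LYP-D3(BJ)/def2-SVP, 4.7 eV, is smaller than the gap from the HOMO of partner B to the LUMO of partner A at B3LYP-D3(BJ)/def2-SVP, 8.3 eV.

Then the geometry. In the optimised structure the six ring atoms O1, B4, O6, C2, C3 and C5 lie in a chair, with lengths of 2.55 Å for C3-C2 and 1.83 Å for B4-O6 and 1.46 Å for O1-B4 at the transition state. For scale, compare C3-C2 measuring 1.52 Å at the product end of the path, B4-O6 measuring 1.38 Å and O1-B4 measuring 1.38 Å at the reactant end of the path.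

Lengths in ångström are one ruler, and I want a second one that reads each bond from start to finish. Bond orders are Wiberg bond orders in the IAO basis and charges are IAO charges, at B3LYP-D3(BJ)/def2-SVP. C3-C2 has made 15% of its change in bond order at the transition state, and B4-O6 has made 35% of its change in bond order. O1-B4 has made 21% of its change in bond order. The three forming and breaking bonds have made 24% of their change in bond order on average.

And what moves as the structure crosses the saddle point? The calculation finds a single imaginary frequency of 159i cm-1. C3-C2 makes up 49% of the stretching of the three forming and breaking bonds in the imaginary mode, and B4-O6 makes up 49% of the stretching of the three forming and breaking bonds in the imaginary mode. O1-B4 makes up 2% of the stretching of the three forming and breaking bonds in the imaginary mode.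

Back to the opening question: the saddle point is early.

How high is that climb, and where does the step end? For the energies, here the level is ωB97X-D/def2-SVP//B3LYP-D3(BJ)/def2-SVP in the gas phase, energies are told in free energy (low modes after Grimme, 1 atm) and a barrier is measured from the complex of the two partners, save where something else is named. To reach the saddle point the pair has to pass a barrier of 10.6 kcal/mol at ωB97X-D/def2-SVP//B3LYP-D3(BJ)/def2-SVP in the gas phase, in free energy (low modes after Grimme, 1 atm), above the complex of the two partners. The step closes with a reaction energy of -32.2 kcal/mol at ωB97X-D/def2-SVP//B3LYP-D3(BJ)/def2-SVP in the gas phase, in free energy (low modes after Grimme, 1 atm), between the minima at the two ends of the path.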